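Student: How high is the barrier for this cycloaddition, and how does the number depend on the level that is quoted with it?

Tutor: Let us begin with the two molecules as drawn. The furan is `N#C[c:2]1[cH:7][cH:6]o[cH:3]1`. Its ring has five atoms, one of them oxygen, and the two carbons next to that oxygen are C3 and C6. A cyano group sits on C2, the neighbour of C3, while C7, the neighbour of C6, bears only hydrogen. The alkene is `O=[N+]([O-])[CH:4]=[CH2:9]`. Its nitro group sits on C4, and C9 is a plain methylene end.

In the product `N#C[C:2]1=[CH:7][C@@H:6]2O[C@H:3]1[C@@H:4]([N+](=O)[O-])[CH2:9]2` two new bonds are drawn. C6-C9 forms and C3-C4 forms. C7-C2 rises to a double bond, while C9-C4 drops to a single bond. The nitro-bearing carbon C4 ends up joined to C3, the ring carbon beside the cyano-bearing C2. At the saddle point the reacting atoms form a ring of six atoms, and the approach is exo.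

The geometries, those of the saddle point and of the minima on both sides, come from B3LYP-D3(BJ)/def2-SVP; every further level is a single point on them. What does each level give for the barrier, and what for the reaction energy? A convention comes before any energy: unless something else is named, an energy here is an electronic energy at B3LYP-D3(BJ)/def2-SVP in the gas phase, and a barrier is counted from the separated molecules.

For the barriers, on the geometries optimised at B3LYP-D3(BJ)/def2-SVP, the saddle point's and those of the minima on both sides, the barrier in electronic energy above the separated molecules in the gas phase comes to 15.8 kcal/mol at B3LYP-D3(BJ)/def2-SVP, 19.2 kcal/mol at ωB97X-D/6-311+G(d,p) and 21.3 kcal/mol at ωB97X-D/def2-TZVP.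

The reaction energies have a paragraph of their own. At the geometry's own level the calculation finds a -11.8 kcal/mol reaction energy in electronic energy between the separate, relaxed molecules of the two sides at B3LYP-D3(BJ)/def2-SVP in the gas phase. Next stands a -15.5 kcal/mol reaction energy in electronic energy between the separate, relaxed molecules of the two sides at ωB97X-D/6-311+G(d,p)//B3LYP-D3(BJ)/def2-SVP in the gas phase. The third value is a -12.9 kcal/mol reaction energy in electronic energy between the separate, relaxed molecules of the two sides at ωB97X-D/def2-TZVP//B3LYP-D3(BJ)/def2-SVP in the gas phase.

Now the shifts of the barrier, in the same order of levels. In electronic energy in the gas phase, the change from B3LYP-D3(BJ)/def2-SVP to ωB97X-D/6-311+G(d,p)//B3LYP-D3(BJ)/def2-SVP raises the barrier, counted from the separated molecules, by 3.4 kcal/mol. In electronic energy in the gas phase, the change from B3LYP-D3(BJ)/def2-SVP to ωB97X-D/def2-TZVP//B3LYP-D3(BJ)/def2-SVP raises the barrier, counted from the separated molecules, by 5.6 kcal/mol.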